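Start with what hangs on the atoms that matter. In `O=[S:3]1(=O)[CH2:2][CH:8]=[CH:5][C:1](c2c(F)c(F)c(F)c(F)c2F)=[CH:4][CH2:6]1` the sulfur S3 carries two oxygens and sits in a ring of seven atoms, six carbons and the sulfur. Its two carbon neighbours, C2 and C6, are plain methylene groups, each with two hydrogens and no substituent. Next along the ring from C2 stands C8, and next from C6 stands C4, and both of those are alkene carbons with one hydrogen each. That is where the two sides part. C8 is double-bonded to C5, a carbon with one hydrogen. C4 is double-bonded to C1, and C1 carries the one substituent on the ring carbons: a pentafluorophenyl group, a benzene ring with fluorine on all five of its free positions. So the aryl group sits two bonds from C6 and three bonds from C2. A single bond between C5 and C1 links the two alkenes of the ring.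

The whole change as drawn is `O=[S:3]1(=O)[CH2:2][CH:8]=[CH:5][C:1](c2c(F)c(F)c(F)c(F)c2F)=[CH:4][CH2:6]1>>O=[S:3]=O.Fc1c(F)c(F)c(/[C:1](=[CH:5]/[CH:8]=[CH2:2])[CH:4]=[CH2:6])c(F)c1F`.

As drawn, from left to right, this step is a cheletropic loss of sulfur dioxide from a 2,7-dihydrothiepine 1,1-dioxide to a hexa-1,3,5-triene whose middle double bond is cis along the chain.

C2-S3 breaks, and C6-S3 breaks. S3 leaves with both its oxygens as `O=S=O`. What stays behind is the open chain `[CH2:2]=[CH:8]/[CH:5]=[C:1](\[CH:4]=[CH2:6])c1c(F)c(F)c(F)c(F)c1F`, with the six former ring carbons in the same sequence: C2, C8, C5, C1, C4, C6. Along that chain the double bonds shift. C2-C8 rises to a double bond. C5-C1 rises to a double bond. C4-C6 rises to a double bond. C8-C5 drops to a single bond. C1-C4 drops to a single bond. C2 and C6, the methylene carbons that held the sulfur, are now the two terminal methylene ends of the triene, each still with its two hydrogens. The pentafluorophenyl group stays on C1, which now stands in the middle double bond of the chain and also carries the vinyl group made of C4 and C6. C5, the other carbon of that middle double bond, keeps its one hydrogen and holds the rest of the chain, C8 and C2. The aryl ring and its fluorines stay as drawn from one side of the reaction to the other.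

Counted from the minimum at the reactant end of the path, the energies are electronic, at B3LYP-D3(BJ)/def2-SVP in the gas phase; how far a bond has come is measured by the share made of its change in Wiberg bond order from end to end of the path. The barrier comes to 20.7 kcal/mol, the reaction energy to +13.6 kcal/mol. The saddle point in numbers: C2-S3 2.29 Å (bond order 0.31) and C6-S3 2.50 Å (bond order 0.20).

On the mean the two breaking bonds have come 66% of their way at the saddle point; the 106 steps of its class computed alike show a median of 64%, eight of ten between 59% and 67%: this step lies at the upper edge of that span, within a point of its end. Cut in two at their median reaction energy, +12.3 kcal/mol, these steps part so: the less uphill half has its saddle points at a median of 63%, the other half at 65%: 2 points apart, the less uphill half the less far along, but step by step the tie is weak (a correlation of +0.47 between reaction energy and progress; under +0.50): in this class the two halves do not part clearly; this step is of the more uphill half. Its class beside two others computed alike, in the order of their median reaction energies; each gives that median and the median of how far the bonds have come at the saddle points: 231 steps of the kind a diimide reduction of an alkene: -71.4 kcal/mol, 21%; 2,211 steps of the kind a Claisen-type [3,3]-sigmatropic rearrangement of an allyl vinyl or allyl aryl ether, sulfide or amine: -16.3 kcal/mol, 44%; this step's own class, 106 steps: +12.3 kcal/mol, 64%. Eight of ten or more of the steps of this step's class keep within 5 points of its median; allow for as much on a next step of the class. On the same geometries the more reliable ωB97M-V/def2-TZVP gives this step a barrier of 37.7 kcal/mol and a reaction energy of +23.5 kcal/mol. At ωB97M-V/def2-TZVP the median reaction energy for this step's class would be about +22 kcal/mol in place of +12.3 kcal/mol.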